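Start with the drawing, the way you would size up any small ring on the bench: `CO[C:8]1=[N:1][CH2:9][CH2:5]1>>CO[C:8]([N:1]=[CH2:9])=[CH2:5]`. A methoxy group sits on C8, the carbon that carries the double bond to N1. C5 and C9 are plain methylene carbons with only hydrogens on them. The ring on the left has four atoms, and the product on the right is an open chain.

As drawn, from left to right, this step is a four-electron ring opening of a 1-azetine.

Going from left to right, C5-C9 breaks, C5-C8 rises to a double bond, N1-C9 rises to a double bond and C8-N1 drops to a single bond.

What should that cost? The forecaster reasoned that opening the small ring would more than pay for trading a carbon-carbon single bond for a new double bond. It expected the product to gain further from conjugation of the imine with the new double bond and the oxygen, so the step should run clearly downhill. The forecaster reasoned that the methoxy group on C8 should make the opening a little easier than in the all-carbon ring. It reasoned that C5-C9 would get no help from a substituent on either carbon, so the easing should stay limited.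

Now for numbers. The level is ωB97M-V/def2-TZVP//B3LYP-D3(BJ)/def2-SVP in the gas phase and the energies are given in electronic energy, unless something else is named; a barrier is counted from the reactant at its lowest located minimum. For the climb to the saddle point, the calculation finds a barrier in electronic energy above the reactant at its lowest located minimum at ωB97M-V/def2-TZVP//B3LYP-D3(BJ)/def2-SVP in the gas phase that comes to 40.7 kcal/mol. The blind forecast of 32.0 kcal/mol for the barrier in electronic energy above the reactant at its lowest located minimum at ωB97M-V/def2-TZVP//B3LYP-D3(BJ)/def2-SVP in the gas phase lies 8.7 kcal/mol under the calculated value.

The reactant end of the path is a starting point of its own. From there the climb is a barrier in electronic energy above the minimum at the reactant end of the path at ωB97M-V/def2-TZVP//B3LYP-D3(BJ)/def2-SVP in the gas phase that comes to 40.7 kcal/mol.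

Next come other methods on the same structures. On the geometries optimised at B3LYP-D3(BJ)/def2-SVP, the saddle point's and those of the minima on both sides, the barrier in electronic energy above the reactant at its lowest located minimum in the gas phase comes to 37.2 kcal/mol at B3LYP-D3(BJ)/def2-SVP, 38.5 kcal/mol at B3LYP/6-31G(d), 42.9 kcal/mol at ωB97X-D/def2-SVP and 40.7 kcal/mol at ωB97M-V/def2-TZVP. Each shift is taken against the method that made the geometries. Going from B3LYP-D3(BJ)/def2-SVP to B3LYP/6-31G(d)//B3LYP-D3(BJ)/def2-SVP, in electronic energy in the gas phase, raises the barrier, counted from the reactant at its lowest located minimum, by 1.4 kcal/mol. Going from B3LYP-D3(BJ)/def2-SVP to ωB97X-D/def2-SVP//B3LYP-D3(BJ)/def2-SVP, in electronic energy in the gas phase, raises the barrier, counted from the reactant at its lowest located minimum, by 5.7 kcal/mol.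

That leaves where the step ends up, at the open chain `C=NC(=C)OC`. The calculation arrives at a reaction energy in electronic energy between the minima at the two ends of the path at ωB97M-V/def2-TZVP//B3LYP-D3(BJ)/def2-SVP in the gas phase that comes to 9.9 kcal/mol. Beside it stands a reaction energy in electronic energy between the minima at the two ends of the path at B3LYP-D3(BJ)/def2-SVP in the gas phase that comes to 5.2 kcal/mol. The third figure is a reaction energy in electronic energy between the separate, relaxed molecules of the two sides at ωB97M-V/def2-TZVP//B3LYP-D3(BJ)/def2-SVP in the gas phase that comes to 6.2 kcal/mol. The blind forecast of -13.0 kcal/mol for the reaction energy in electronic energy between the separate, relaxed molecules of the two sides at ωB97M-V/def2-TZVP//B3LYP-D3(BJ)/def2-SVP in the gas phase lies 19.2 kcal/mol under the calculated value.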